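Which bonds have to be broken and made in `CO[C:3]1=[C:8](O[Si](C)(C)C)[CH2:9][N:4]=[N:6][CH2:2]1>>CO[C:3]([C:8](O[Si](C)(C)C)=[CH2:9])=[CH2:2].[N:4]#[N:6]`, and what stands on each side of the step?

As drawn, from left to right, this step is a retro-Diels-Alder loss of dinitrogen from a 3,6-dihydropyridazine to a diene.

C9-N4 and C2-N6 are the two bonds that break, and no bond forms between atoms that are unbonded on the left. C9-C8 rises to a double bond, C3-C2 rises to a double bond, N6-N4 rises to a triple bond, and C8-C3 drops to a single bond. The molecule on the left is a six-membered ring of four carbons and two neighbouring nitrogens. C3 and C8 are its doubly bonded carbons: C3 carries a methoxy group, and C8 carries a trimethylsilyloxy group, attached through its oxygen. C9 links C8 to N4, C2 links C3 to N6, and each of C9 and C2 is a methylene carbon with two hydrogens. N4 and N6 bear no hydrogen. On the right stand two separate molecules. One is an open chain of four carbons, running C2, C3, C8, C9, with C2 and C9 as its terminal carbons. The other is dinitrogen, made of N4 and N6 alone.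

A reaction energy is the difference between the separate, relaxed molecules of the two sides; one set of geometries, optimised at B3LYP-D3(BJ)/def2-SVP, serves both levels; all energies are electronic energies in the gas phase.

The reaction energy of this step is -40.0 kcal/mol at B3LYP/def2-SVP, -36.0 kcal/mol at B3LYP-D3(BJ)/def2-SVP; that is a shift of +4.0 kcal/mol.

In this class, with 345 steps counted, shifts run from +3.3 kcal/mol to +5.6 kcal/mol in eight cases of ten, with a median of +3.9 kcal/mol; among those counted, this step lies inside that span.

With a further step of this class in hand, the reaction energy at B3LYP-D3(BJ)/def2-SVP is estimated as the one at B3LYP/def2-SVP plus 3.9 kcal/mol, with a margin of 1.7 kcal/mol, as far as that span reaches from the median; such a margin covers the move from one level to the other and says nothing of the error left at the second.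

On this step: -40.0 kcal/mol plus 3.9 kcal/mol gives -36.1 kcal/mol; at B3LYP-D3(BJ)/def2-SVP the calculation gives -36.0 kcal/mol, a gap of 0.1 kcal/mol, inside the margin. B3LYP-D3(BJ)/def2-SVP puts this step's reaction energy too high: on the same geometries ωB97M-V/def2-TZVP gives -42.5 kcal/mol.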